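Start with what sits on the reacting atoms. The alkyne `[CH:9]#[C:4]CF` has two very different ends: C9 bears a hydrogen, and C4 bears the fluoromethyl group. The boron compound `C[B:6](Cl)[Cl:7]` carries a methyl group and two chlorines on B6, one of them labelled Cl7.

The reaction as drawn is `FC[C:4]#[CH:9].C[B:6](Cl)[Cl:7]>>C[B:6](Cl)/[CH:9]=[C:4](/CF)[Cl:7]`. As drawn, from left to right, this step is a haloboration of an alkyne, boron and the halogen adding to one side over four centres.

Reading across the arrow, C9-B6 forms, C4-Cl7 forms and B6-Cl7 breaks. C9-C4 is drawn triple on the left and double on the right. B6 has three neighbours on both sides of the arrow, with C9 taking the place of Cl7. In the product, B6 keeps its methyl group and its other chlorine, and C4 holds both Cl7 and the fluoromethyl group.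

Nothing in the drawing gives an energy, so the questions stay open for now. How high is the barrier to this step? How much does that number differ when the same structures are taken to another level? And what does the reaction energy come to at each one?

The saddle point and the minima on both sides were optimised at B3LYP-D3(BJ)/def2-SVP in gas phase. The other two levels, B3LYP-D3(BJ)/def2-TZVP and M06-2X/6-31G(d), are single points on those structures. What follows is electronic energy at B3LYP-D3(BJ)/def2-SVP in the gas phase, with each barrier counted from the separated molecules, wherever nothing else is named.

Begin by keeping the functional and changing the basis set. With B3LYP-D3(BJ)/def2-SVP as the reference, B3LYP-D3(BJ)/def2-TZVP//B3LYP-D3(BJ)/def2-SVP gives a barrier, counted from the separated molecules, that is 3.5 kcal/mol higher, in electronic energy in the gas phase. Now change the functional and the basis set in one go. With B3LYP-D3(BJ)/def2-SVP as the reference, M06-2X/6-31G(d)//B3LYP-D3(BJ)/def2-SVP gives a barrier, counted from the separated molecules, that is 1.7 kcal/mol higher, in electronic energy in the gas phase.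

Those are differences, and a chemist planning a reaction wants the heights themselves. What stands behind them? Level after level on the same structures (the saddle point and the minima on both sides, from B3LYP-D3(BJ)/def2-SVP), the barrier in electronic energy above the separated molecules in the gas phase reads 14.5 kcal/mol at B3LYP-D3(BJ)/def2-SVP, 18.0 kcal/mol at B3LYP-D3(BJ)/def2-TZVP and 16.2 kcal/mol at M06-2X/6-31G(d).

Now for the energy between the two sides of the arrow, with the levels in the same order. The calculation arrives at a reaction energy that comes to -23.7 kcal/mol between the separate, relaxed molecules of the two sides, in electronic energy at B3LYP-D3(BJ)/def2-SVP in the gas phase. The first single point brings a reaction energy that comes to -20.0 kcal/mol between the separate, relaxed molecules of the two sides, in electronic energy at B3LYP-D3(BJ)/def2-TZVP//B3LYP-D3(BJ)/def2-SVP in the gas phase. The second single point shows a reaction energy that comes to -23.0 kcal/mol between the separate, relaxed molecules of the two sides, in electronic energy at M06-2X/6-31G(d)//B3LYP-D3(BJ)/def2-SVP in the gas phase.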